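`Br[C:4]([CH:5]=[CH2:8])=[CH2:6].N#C/[CH:9]=[CH:2]/Cl`

Student: If a paper quotes a barrier for this cycloaddition, how far does that figure depend on the level named beside it?

Tutor: Begin with the ring of atoms in which the bonds change. At the saddle point the reacting atoms C8, C5, C4 and C6 of the diene and C9 and C2 of its partner form a ring of six atoms, and the approach is endo. The diene is `Br[C:4]([CH:5]=[CH2:8])=[CH2:6]`, with the bromine on C4. The other molecule is `N#C/[CH:9]=[CH:2]/Cl`, with the cyano group on C9 and the chlorine on C2. Two bonds form: C8-C2 is a new bond, and C6-C9 is a new bond. C8-C5 drops to a single bond, C4-C6 drops to a single bond, and C2-C9 drops to a single bond. C5-C4 rises to a double bond. What comes out is `N#C[C@H:9]1[CH2:6][C:4](Br)=[CH:5][CH2:8][C@@H:2]1Cl`.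

The saddle point and the minima on both sides were optimised at B3LYP-D3(BJ)/def2-SVP, and every other level named below is a single point on those geometries. Now to your question: how high is the barrier at the geometry's own level, and what does each further level make of it? A word on conventions: what follows is electronic energy at B3LYP-D3(BJ)/def2-SVP in the gas phase wherever nothing else is named, with each barrier counted from the separated molecules.

For the step as optimised, the calculation finds a barrier in electronic energy above the separated molecules at B3LYP-D3(BJ)/def2-SVP in the gas phase that comes to 15.0 kcal/mol. The same treatment yields a reaction energy of -48.5 kcal/mol in electronic energy between the separate, relaxed molecules of the two sides at B3LYP-D3(BJ)/def2-SVP in the gas phase.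

What happens when the dispersion term is left out and the basis set kept? On the same geometries there is a barrier in electronic energy above the separated molecules at B3LYP/def2-SVP//B3LYP-D3(BJ)/def2-SVP in the gas phase that comes to 25.3 kcal/mol. Seen from the other side, at B3LYP-D3(BJ)/def2-SVP, in electronic energy, the D3(BJ) dispersion term lowers the barrier, counted from the separated molecules, by 10.3 kcal/mol.

Next, the other small basis set. With the dispersion term kept, the result is a barrier in electronic energy above the separated molecules at B3LYP-D3(BJ)/6-31G(d)//B3LYP-D3(BJ)/def2-SVP in the gas phase that comes to 14.5 kcal/mol. Against the starting level, going from B3LYP-D3(BJ)/def2-SVP to B3LYP-D3(BJ)/6-31G(d)//B3LYP-D3(BJ)/def2-SVP, in electronic energy in the gas phase, moves the barrier, counted from the separated molecules, by 0.5 kcal/mol, which counts as about the same. With the term left out, the same geometries give a barrier in electronic energy above the separated molecules at B3LYP/6-31G(d)//B3LYP-D3(BJ)/def2-SVP in the gas phase that comes to 24.8 kcal/mol. Here going from B3LYP-D3(BJ)/def2-SVP to B3LYP/6-31G(d)//B3LYP-D3(BJ)/def2-SVP, in electronic energy in the gas phase, raises the barrier, counted from the separated molecules, by 9.8 kcal/mol.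

Two levels remain, both with the triple-zeta basis set. For one of them, going from B3LYP-D3(BJ)/def2-SVP to M06-2X/def2-TZVP//B3LYP-D3(BJ)/def2-SVP, in electronic energy in the gas phase, raises the barrier, counted from the separated molecules, by 5.9 kcal/mol. For the other, going from B3LYP-D3(BJ)/def2-SVP to ωB97M-V/def2-TZVP//B3LYP-D3(BJ)/def2-SVP, in electronic energy in the gas phase, raises the barrier, counted from the separated molecules, by 6.5 kcal/mol.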